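Given the step `CCCN(CCC)C(=O)/C(=C\[C@H]1CCC[N@H+:7]1[C@](Oc1ccccc1)(OC(C)(C)C)[O-:5])c1cccc(F)c1.[nH:2]1[c:6](=[O:10])cccc1>>O=C(N(CCC)CCC)/C(=C\[C@H]1CCC[N:7]1[C@](Oc1ccccc1)(OC(C)(C)C)[OH:5])c1cc(ccc1)F.c1cc[n:2][c:6](c1)[OH:10]`, what is the barrier, and how long are O5-H2 and H7-O10 at the saddle?

The forecaster saw the drawn structures, the bonds that change, the level and the medium; it saw no number of the calculation. In kind, the step is a proton relay through 2-pyridone that turns a zwitterionic tetrahedral adduct into the neutral one. In the substrate one carbon bears O5, N7, a phenoxy group and a tert-butoxy group. O5 carries the negative charge, and N7 carries H7 and the positive charge. In the pyridone N2 carries H2, and C6 bears O10. As drawn, O5-H2 and H7-O10 form, while N7-H7 and N2-H2 break. O10-C6 falls to a single bond.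

The forecaster reasoned that a bare alkoxide next to an ammonium centre would be very high in energy in the gas phase. It reasoned that neutralising this pair of charges should be strongly downhill and that the transition state should come early and lie low. The forecaster judged O5 to be by far the strongest base present. It thought the ring proton H2 fairly acidic. It expected H2 to move first and to stand nearly on O5 at the saddle point. The neutral carbonyl was thought to be a weak base. The forecaster reasoned that O10 would become a good acceptor only once N2 had lost its proton. It expected H7 to be only partly moved toward O10 at the transition state. It expected the free energy correction to change little. The forecaster concluded that the barrier should be low, that O5-H2 should be a nearly formed bond, and that H7-O10 should be a longer bond that is still forming.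

The geometries and energies are those of OrbMol v2 (a neural network potential). Counting starts at the reactant-side minimum, in gas-phase free energy (low modes treated after Grimme, 1 atm and 298 K); at the reactant end the molecules form a single complex.

This step has a barrier of 3.0 kcal/mol. The blind forecast of 3.0 kcal/mol for the barrier turned out right to the printed digit. Next comes a reaction energy that comes to 0.2 kcal/mol from the first minimum to the last, with the products together as one complex. At this level and between these two minima, the step is less favourable than the strongly downhill one that the forecaster expected. The barrier is counted from one arrangement and conformer of the partners, and a lower one may exist.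

Now the geometry. The two bonds that break show N7-H7 at 1.05 Å at the start of the path and N2-H2 at 1.05 Å at the reactant end of the path. The two new bonds show an O5-H2 distance of 1.00 Å at the path's product end and H7-O10 at 1.00 Å in the path's last minimum.

What does the transition state look like between these two pictures? Wiberg bond orders were computed with GFN2-xTB. Around H2 the saddle point has O5-H2 with a bond order of 0.53 in the transition state and N2-H2 with a bond order of 0.33. Around H7 it has N7-H7 with a bond order of 0.66 and H7-O10 with a bond order of 0.23. The carbon-oxygen bond of the ring appears as O10-C6 with a bond order of 1.37.

The lengths answer the second half of the question. For H2 the computed saddle point has N2-H2 measuring 1.38 Å at the transition state and O5-H2 at 1.13 Å at the saddle point. The forecast of 1.08 Å for O5-H2 came out 0.05 Å too short. For H7 the same structure has an N7-H7 length of 1.12 Å in the transition state and H7-O10 at 1.44 Å at the saddle point. The forecast of 1.42 Å for H7-O10 turned out 0.02 Å too short. The potential was built to copy ωB97M-V with def2-TZVPD. To match DFT on similar steps, the energy of the saddle point was lowered by three tenths of a kcal/mol.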